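`[CH2:8]=[N+:1]=[N-:2].Fc1cc(F)cc(C[C:6]#[CH:4])c1>>Fc1cc(F)cc(C[C:6]2=[CH:4][N:2]=[N:1][CH2:8]2)c1`

`[CH2:8]=[N+:1]=[N-:2].CN(C)C(=O)C[C:6]#[CH:4]>>CN(C)C(=O)C[C:6]1=[CH:4][N:2]=[N:1][CH2:8]1`

As drawn, from left to right, either reaction is a 1,3-dipolar cycloaddition of a diazo compound to an alkyne.

The 3,5-difluorophenyl member and the dimethylcarbamoyl member differ in one group on the alkyne, and the rest of the two drawings is identical. In the 3,5-difluorophenyl member that group is a benzene ring with two fluorines, each meta to the point of attachment. In the dimethylcarbamoyl member it is an amide carbonyl carbon whose nitrogen carries two methyl groups. Both reactions use diazomethane, a chain of three atoms with a methylene end at C8, a positive charge on N1 and a negative charge on N2. The alkyne in each is terminal: C4 carries the hydrogen, and C6 carries a methylene carbon. Two bonds form: C8 joins C6, and N2 joins C4. No bond breaks outright in the drawing. The C8-N1 bond drops to a single bond, the C6-C4 triple bond becomes a double bond, and the charges on N1 and N2 disappear. The changed group sits on the methylene carbon attached to C6, two bonds from C6, and is bonded to none of the reacting atoms. Each product is a five-membered ring of C8, N1, N2, C4 and C6, with double bonds between N1 and N2 and between C6 and C4. The methylene carbon and its group remain as a side chain on C6.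

The two barriers have the same kind of zero: the separated molecules; electronic energy and the gas phase apply to every barrier here; each structure is the one optimised at B3LYP-D3(BJ)/def2-SVP, whatever the level of its energy; at 1.0 kcal/mol or less a gap counts as too close to call. At B3LYP-D3(BJ)/def2-SVP the calculation gives 13.3 kcal/mol for the 3,5-difluorophenyl member and 11.4 kcal/mol for the dimethylcarbamoyl member: the dimethylcarbamoyl member has the lower barrier, by 1.9 kcal/mol. For the 3,5-difluorophenyl member the barrier at B3LYP-D3(BJ)/def2-TZVP is 15.5 kcal/mol, for the dimethylcarbamoyl member it is 14.1 kcal/mol: the dimethylcarbamoyl member has the lower barrier, by 1.4 kcal/mol. With the change of level the 3,5-difluorophenyl member's barrier moves by +2.2 kcal/mol and the dimethylcarbamoyl member's by +2.7 kcal/mol; the dimethylcarbamoyl member's barrier less the 3,5-difluorophenyl member's makes a gap of -1.9 kcal/mol before the change and of -1.4 kcal/mol after, a move of 0.5 kcal/mol. With 407 pairs of 380 reactions of this class counted, the sizes of the moves have these medians: 2.5 kcal/mol for a barrier, 0.4 kcal/mol for a gap; for eight of ten gaps the move is 1.0 kcal/mol or less; counted over the 282 pairs whose gap is called at B3LYP-D3(BJ)/def2-SVP: the same order at B3LYP-D3(BJ)/def2-TZVP in 247, the other order in 1, too close to call in 34; this pair is among those counted. Where a further pair of the class comes in, the estimate of the gap at B3LYP-D3(BJ)/def2-TZVP is the gap at B3LYP-D3(BJ)/def2-SVP, to within 1.0 kcal/mol in eight cases of ten; a barrier by itself moves by 2.5 kcal/mol in the median, at least twice as far as a gap (0.4 kcal/mol); these numbers are on the change of level alone, not on how true either level is. This pair's own move of the gap, 0.5 kcal/mol, lies within the 1.0 kcal/mol that covers eight cases of ten; the dimethylcarbamoyl member has the lower barrier at B3LYP-D3(BJ)/def2-SVP and at B3LYP-D3(BJ)/def2-TZVP alike: the order holds.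

How often such an estimate holds was counted on some computed cases of the class; for further cases it may hold less often.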